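I start with the drawing. The 4-fluorophenyl member is `COC(=O)[C:3]1=[C:7](c2ccc(F)cc2)[N:1](C)[C:9](=[O:2])[C:5]1=[O:10]`. The ring has five atoms. N1 carries a methyl group and is bonded to C7 and C9. C9 and C5 are both carbonyl carbons, joined to each other. C3 carries the ester group. C7 carries the group that varies: 4-fluorophenyl here, trifluoromethyl in the other member.

Now the step as drawn: `COC(=O)[C:3]1=[C:7](c2ccc(F)cc2)[N:1](C)[C:9](=[O:2])[C:5]1=[O:10]>>COC(=O)[C:3](/[C:7](c1ccc(F)cc1)=[N:1]/C)=[C:5]=[O:10].[C-:9]#[O+:2]`. N1-C9 breaks. C9-C5 breaks. C9 leaves with O2 as carbon monoxide, and C9-O2 rises to a triple bond. N1-C7 rises to a double bond. C3-C7 drops to a single bond. C5-C3 rises to a double bond. The changed group stands on C7. C7 keeps its neighbours and stands next to N1, which loses a bond.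

What should the group do? The forecaster reasoned that the 4-fluorophenyl group on C7 would lower the reactant through conjugation with the ring. The forecaster argued that the trifluoromethyl group would raise its reactant by inductive withdrawal at a carbon with positive character. It expected that penalty to be relieved on the way to the transition state. It expected the aryl group to give up part of its conjugation there. The forecaster concluded that the trifluoromethyl member would have the lower barrier, because its reactant would be raised more than its transition state. It also guessed a size for the gap.

Barriers are counted from the reactant at its lowest located minimum; unless something else is named they are given in electronic energy, in the gas phase, at ωB97M-V/def2-TZVP//B3LYP-D3(BJ)/def2-SVP. On the direction of the effect, the blind forecast that the trifluoromethyl member would have the lower barrier holds: the barrier in electronic energy above the reactant at its lowest located minimum at ωB97M-V/def2-TZVP//B3LYP-D3(BJ)/def2-SVP in the gas phase for the trifluoromethyl member, 41.1 kcal/mol, is lower than that for the 4-fluorophenyl member, 42.8 kcal/mol. The blind forecast of 2.0 kcal/mol for the gap by which the trifluoromethyl member would lie below the other, both barriers taken in electronic energy above the reactant at its lowest located minimum at ωB97M-V/def2-TZVP//B3LYP-D3(BJ)/def2-SVP in the gas phase, came out 0.3 kcal/mol too large, which counts as a hit. Member against member, the barrier in electronic energy above the reactant at its lowest located minimum at ωB97M-V/def2-TZVP//B3LYP-D3(BJ)/def2-SVP in the gas phase of the 4-fluorophenyl member lies 1.7 kcal/mol above that of the trifluoromethyl member.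

Next the transition states. I take the bonds one at a time. The charges are IAO charges and the bond orders are of Wiberg's kind, in the IAO basis, at B3LYP-D3(BJ)/def2-SVP. I begin with N1-C9, the bond beside the change. The two members are about the same in the share of its change in bond order that N1-C9 has made and the charge on C5, all at the transition state. Then C9-C5, the other bond that breaks. The share of its change in bond order that C9-C5 has made at the transition state of the 4-fluorophenyl member, 73%, is larger than that at the transition state of the trifluoromethyl member, 65%. Now C9 itself, the atom that leaves. The charge on C9 at the transition state of the 4-fluorophenyl member, 0.18 e, is more negative than that at the transition state of the trifluoromethyl member, 0.22 e.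

Where on the path do the saddle points stand? The transition state is late in both members. And where does the step end? The reaction energy in electronic energy between the separate, relaxed molecules of the two sides at ωB97M-V/def2-TZVP//B3LYP-D3(BJ)/def2-SVP in the gas phase for the 4-fluorophenyl member, 29.1 kcal/mol, is higher than that for the trifluoromethyl member, 24.4 kcal/mol. One more pair of barriers remains. The barrier in electronic energy above the reactant at its lowest located minimum at B3LYP-D3(BJ)/def2-SVP in the gas phase for the 4-fluorophenyl member, 46.0 kcal/mol, is higher than that for the trifluoromethyl member, 43.3 kcal/mol.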